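`CC[C:9](C)([OH:4])[NH:1][C:7](C)=O`

Four atoms make the ring at the saddle point: N1, C7, O4, C9. I start there and walk around it.

The reactant is `CC[C:9](C)([OH:4])[NH:1][C:7](C)=O`. C9 carries the hydroxyl oxygen O4, a methyl group, an ethyl group and N1. N1 is tied to the acetyl carbon C7. So O4 and C7 are three bonds apart through C9 and N1, and the ring closes when they meet.

What must happen? C7-O4 forms. N1-C7 breaks. C9-O4 breaks. C9-N1 rises to a double bond. I check the products: `C[C:7](=O)[OH:4]` keeps O4 on C7, with its hydrogen still on O4. `[H]/[N:1]=[C:9](\C)CC` keeps N1 on C9, with its own hydrogen. Good, the hydroxyl group moves as a whole from C9 to C7. The books balance.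

Now the energy. How high is the barrier of this step, and how does the number differ when these geometries are evaluated at other levels? I fix the convention before anything else: barriers are counted from the minimum at the reactant end of the path; unless something else is named they are given in electronic energy, in the gas phase, at B3LYP-D3(BJ)/def2-SVP.

I begin with the geometry's own level, and the computed result is a 55.7 kcal/mol barrier in electronic energy above the minimum at the reactant end of the path at B3LYP-D3(BJ)/def2-SVP in the gas phase.

Next, single points on the same structures. I take them one level after another. What comes out of the calculation is a 56.1 kcal/mol barrier in electronic energy above the minimum at the reactant end of the path at B3LYP/def2-SVP//B3LYP-D3(BJ)/def2-SVP in the gas phase. Then I find a 60.2 kcal/mol barrier in electronic energy above the minimum at the reactant end of the path at M06-2X/def2-TZVP//B3LYP-D3(BJ)/def2-SVP in the gas phase. The remaining level has a 56.6 kcal/mol barrier in electronic energy above the minimum at the reactant end of the path at ωB97M-V/def2-TZVP//B3LYP-D3(BJ)/def2-SVP in the gas phase.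

What about the two ends of the path? The geometry's own level yields a reaction energy of 7.1 kcal/mol in electronic energy between the minima at the two ends of the path at B3LYP-D3(BJ)/def2-SVP in the gas phase. The single points come next, with a reaction energy of 5.6 kcal/mol in electronic energy between the minima at the two ends of the path at B3LYP/def2-SVP//B3LYP-D3(BJ)/def2-SVP in the gas phase. After it stands a reaction energy of 8.0 kcal/mol in electronic energy between the minima at the two ends of the path at M06-2X/def2-TZVP//B3LYP-D3(BJ)/def2-SVP in the gas phase. Then there is a reaction energy of 6.8 kcal/mol in electronic energy between the minima at the two ends of the path at ωB97M-V/def2-TZVP//B3LYP-D3(BJ)/def2-SVP in the gas phase.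

Now the shifts of the barrier, same order. As computed, going from B3LYP-D3(BJ)/def2-SVP to B3LYP/def2-SVP//B3LYP-D3(BJ)/def2-SVP, in electronic energy in the gas phase, moves the barrier, counted from the minimum at the reactant end of the path, by 0.4 kcal/mol, which counts as about the same. Then, going from B3LYP-D3(BJ)/def2-SVP to M06-2X/def2-TZVP//B3LYP-D3(BJ)/def2-SVP, in electronic energy in the gas phase, raises the barrier, counted from the minimum at the reactant end of the path, by 4.5 kcal/mol. And to close, going from B3LYP-D3(BJ)/def2-SVP to ωB97M-V/def2-TZVP//B3LYP-D3(BJ)/def2-SVP, in electronic energy in the gas phase, moves the barrier, counted from the minimum at the reactant end of the path, by 0.9 kcal/mol, which counts as about the same.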